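What is attached to the reacting atoms? Take the reaction as drawn: `[CH:4]#[N+:3][NH-:6].C[C:1](C)=[CH:9][N+](=O)[O-]>>C[C:1]1(C)[CH:4]=[N:3][NH:6][C@@H:9]1[N+](=O)[O-]`. In the first partner, N3 stands between two ends. C4 carries one hydrogen and a triple bond to the cationic N3, and the anionic N6 carries one hydrogen. In the second partner, C1 carries two methyl groups, while C9 carries one hydrogen and the nitro group. As drawn, from left to right, this step is a 1,3-dipolar cycloaddition of a nitrile imine to an alkene.

Which bonds have to change? C4-C1 forms and N6-C9 forms. C1-C9 drops to a single bond, and C4-N3 stands as a double bond in the product. A ring of five atoms closes through C1, C4, N3, N6 and C9.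

What could be said from these structures alone, with no calculation at hand? The forecaster mistakenly reasoned that the nitro group would make C9 the electrophilic end of the alkene, when that end is in fact the far carbon, C1. On that mistaken premise, the pairing with the nucleophilic N6 would be matched and should keep the barrier low. The forecaster judged that the two methyl groups on C1 would raise the barrier a little and trim the energy released. The forecaster reasoned that a high-energy dipole trading two weaker pi bonds for two strong sigma bonds should make the step strongly downhill.

Those are words, and a test needs numbers with stated terms. Every number below stands in the setting, unless another is named: electronic energy, ωB97M-V/def2-TZVP//B3LYP-D3(BJ)/def2-SVP, the gas phase, with a barrier measured from the separated molecules.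

How high is the saddle point, then? The calculation places it at a 7.7 kcal/mol barrier in electronic energy above the separated molecules at ωB97M-V/def2-TZVP//B3LYP-D3(BJ)/def2-SVP in the gas phase. As to that climb, the blind forecast of 11.0 kcal/mol for the barrier in electronic energy above the separated molecules at ωB97M-V/def2-TZVP//B3LYP-D3(BJ)/def2-SVP in the gas phase was 3.3 kcal/mol too high.

From where is a barrier counted, and what happens with another starting point? The two partners also form a complex, and the saddle point stands at a 12.7 kcal/mol barrier in electronic energy above the complex of the two partners at ωB97M-V/def2-TZVP//B3LYP-D3(BJ)/def2-SVP in the gas phase. How far apart do the two zeros lie at the level of the geometry? Counted from the complex of the two partners the barrier in electronic energy at B3LYP-D3(BJ)/def2-SVP in the gas phase is 8.1 kcal/mol higher than counted from the separated molecules. One caution: in a basis of this size each partner borrows the other's basis functions once the two are close, which lowers the complex and the transition state by a few kcal/mol against the separated molecules (basis-set superposition).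

The next thing a sceptic has to ask is what the same structures are worth under other functionals and basis sets. Side by side, with the saddle point and the minima on both sides kept as optimised at B3LYP-D3(BJ)/def2-SVP, the barrier in electronic energy above the separated molecules in the gas phase comes to 3.9 kcal/mol at B3LYP-D3(BJ)/def2-SVP, 5.8 kcal/mol at M06-2X/6-311+G(d,p), 5.5 kcal/mol at PBE0-D3(BJ)/def2-TZVP and 7.7 kcal/mol at ωB97M-V/def2-TZVP. In electronic energy in the gas phase, the change from B3LYP-D3(BJ)/def2-SVP to M06-2X/6-311+G(d,p)//B3LYP-D3(BJ)/def2-SVP raises the barrier, counted from the separated molecules, by 1.9 kcal/mol. Likewise, in electronic energy in the gas phase, the change from B3LYP-D3(BJ)/def2-SVP to PBE0-D3(BJ)/def2-TZVP//B3LYP-D3(BJ)/def2-SVP raises the barrier, counted from the separated molecules, by 1.6 kcal/mol.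

Where does the step lead? The path ends with a -64.6 kcal/mol reaction energy in electronic energy between the minima at the two ends of the path at ωB97M-V/def2-TZVP//B3LYP-D3(BJ)/def2-SVP in the gas phase. The same path carries a -54.8 kcal/mol reaction energy in electronic energy between the minima at the two ends of the path at B3LYP-D3(BJ)/def2-SVP in the gas phase. The overall balance is a -69.6 kcal/mol reaction energy in electronic energy between the separate, relaxed molecules of the two sides at ωB97M-V/def2-TZVP//B3LYP-D3(BJ)/def2-SVP in the gas phase. The blind forecast of -52.0 kcal/mol for the reaction energy in electronic energy between the separate, relaxed molecules of the two sides at ωB97M-V/def2-TZVP//B3LYP-D3(BJ)/def2-SVP in the gas phase was 17.6 kcal/mol too high.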